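Two bonds to make in `[N-:6]=[N+:3]=[O:4].CC(C)C[C:1]1=[CH:8]CCC1>>CC(C)C[C@:1]12CCC[C@H:8]1[N:6]=[N:3][O:4]2`: O4-C1 and N6-C8. I read the drawing for what else changes. No bond breaks as drawn. C1-C8 drops to a single bond. O4-N3 drops to a single bond. O4 stands at one end of the nitrous oxide chain, N6 stands at the other, and N3 is in the middle. C1 and C8 are the two alkene carbons of a five-membered carbon ring. C1 carries the isobutyl group and C8 carries one hydrogen. In the product the chain of N6, N3 and O4 bridges C8 and C1, so a new ring closes onto the carbon ring, and those two carbons belong to both rings.

As drawn, from left to right, this step is a 1,3-dipolar cycloaddition of nitrous oxide to an alkene.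

Now the saddle point. There the reacting atoms form a ring of five atoms. I take its geometry, and the geometries of the minima on both sides, as optimised at B3LYP-D3(BJ)/def2-SVP. Every other level I use is a single point on those geometries. Two things are open. What does each change of level do to the barrier? And how high is the barrier at each level?

Before any energy I fix the convention. Unless the sentence names something else, read every energy as electronic energy at B3LYP-D3(BJ)/def2-SVP in the gas phase and every barrier as measured from the separated molecules.

I begin with the shifts, and I take B3LYP-D3(BJ)/def2-TZVP as the opening case. In electronic energy in the gas phase, the change from B3LYP-D3(BJ)/def2-SVP to B3LYP-D3(BJ)/def2-TZVP//B3LYP-D3(BJ)/def2-SVP raises the barrier, counted from the separated molecules, by 3.6 kcal/mol.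

Then I take M06-2X/6-311+G(d,p). In electronic energy in the gas phase, the change from B3LYP-D3(BJ)/def2-SVP to M06-2X/6-311+G(d,p)//B3LYP-D3(BJ)/def2-SVP raises the barrier, counted from the separated molecules, by 4.3 kcal/mol.

The remaining level is M06-2X/def2-TZVP. In electronic energy in the gas phase, the change from B3LYP-D3(BJ)/def2-SVP to M06-2X/def2-TZVP//B3LYP-D3(BJ)/def2-SVP raises the barrier, counted from the separated molecules, by 8.6 kcal/mol.

With the shifts written down, I want the barriers themselves. I keep the same order of levels and put the geometry's own level at the head. On the geometries optimised at B3LYP-D3(BJ)/def2-SVP, the saddle point's and those of the minima on both sides, the barrier in electronic energy above the separated molecules in the gas phase comes to 20.3 kcal/mol at B3LYP-D3(BJ)/def2-SVP, 23.9 kcal/mol at B3LYP-D3(BJ)/def2-TZVP, 24.6 kcal/mol at M06-2X/6-311+G(d,p) and 28.9 kcal/mol at M06-2X/def2-TZVP.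

One more question is open. How do the two sides of the step stand against each other at each level? I keep the same order again. The calculation starts from a -12.0 kcal/mol reaction energy in electronic energy between the separate, relaxed molecules of the two sides at B3LYP-D3(BJ)/def2-SVP in the gas phase. Next I write down a -7.3 kcal/mol reaction energy in electronic energy between the separate, relaxed molecules of the two sides at B3LYP-D3(BJ)/def2-TZVP//B3LYP-D3(BJ)/def2-SVP in the gas phase. Then comes a -18.4 kcal/mol reaction energy in electronic energy between the separate, relaxed molecules of the two sides at M06-2X/6-311+G(d,p)//B3LYP-D3(BJ)/def2-SVP in the gas phase. The series closes with a -14.1 kcal/mol reaction energy in electronic energy between the separate, relaxed molecules of the two sides at M06-2X/def2-TZVP//B3LYP-D3(BJ)/def2-SVP in the gas phase.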